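The diene `C/[CH:6]=[CH:5]/[CH:4]=[CH2:3]` carries a methyl group on its end carbon C6, while its other end, C3, is an unsubstituted methylene. The aldehyde `COCC[CH:7]=[O:8]` has a methylene on its carbonyl carbon C7, and that methylene bears a methoxymethyl group. In `CN(C)C(=O)C[CH:7]=[O:8]` the same methylene bears a dimethylcarbamoyl group. The reaction of the methoxymethyl member is drawn as `C/[CH:6]=[CH:5]/[CH:4]=[CH2:3].COCC[CH:7]=[O:8]>>COCC[C@H:7]1[CH2:3][CH:4]=[CH:5][C@H:6](C)[O:8]1`. C3-C7 and C6-O8 form and close a ring of six atoms in the product. C4-C5 rises to a double bond, whereas C3-C4, C5-C6 and C7-O8 each drop to a single bond. The changed group stands one atom removed from C7, on no atom that gains a bond.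

The forecaster reasoned that the methylene would insulate the carbonyl group from either substituent. It reasoned that the amide carbonyl should withdraw electrons more strongly than the ether oxygen, which should make C7 more electrophilic. That pull should help C3-C7 form with the electron-rich diene. The forecaster thought that the amide group could give the transition state some stabilisation that an ether could offer only weakly. The forecaster expected a lower barrier for the dimethylcarbamoyl member, and it expected the methylene to limit the gap between the two barriers.

Unless the sentence names something else, read every energy as electronic energy at ωB97M-V/def2-TZVP on geometries from B3LYP-D3(BJ)/def2-SVP in the gas phase and every barrier as measured from the separated molecules. The members are compared by their exo transition states, and the endo ones are left out. The blind forecast that the dimethylcarbamoyl member would have the lower barrier holds: the barrier in electronic energy above the separated molecules at ωB97M-V/def2-TZVP//B3LYP-D3(BJ)/def2-SVP in the gas phase for the dimethylcarbamoyl member, 20.2 kcal/mol, is lower than that for the methoxymethyl member, 25.5 kcal/mol. For the size of the separation, the blind forecast of 1.5 kcal/mol for the gap by which the dimethylcarbamoyl member would lie below the other, both barriers taken in electronic energy above the separated molecules at ωB97M-V/def2-TZVP//B3LYP-D3(BJ)/def2-SVP in the gas phase, came out 3.8 kcal/mol too small. In the calculation, the barrier in electronic energy above the separated molecules at ωB97M-V/def2-TZVP//B3LYP-D3(BJ)/def2-SVP in the gas phase of the methoxymethyl member lies 5.3 kcal/mol above that of the dimethylcarbamoyl member.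

At the transition state the questions begin at C7, the reacting atom that bears the methylene: how long is C3-C7, and then how long is C6-O8, and what charge do the atoms at their ends carry? The bond orders are of Wiberg's kind, in the IAO basis and the charges are IAO charges, at B3LYP-D3(BJ)/def2-SVP. Set side by side, the two members are about the same in the C3-C7 distance, the C6-O8 distance, the charge on C3, the charge on C6, the charge on C7 and the charge on O8, all at the transition state. Within the dimethylcarbamoyl member, at the transition state of the dimethylcarbamoyl member, C6-O8 is less advanced than C3-C7. Along the reaction path, the transition state is central in both members. Where the step ends, the reaction energy in electronic energy between the separate, relaxed molecules of the two sides at ωB97M-V/def2-TZVP//B3LYP-D3(BJ)/def2-SVP in the gas phase for the dimethylcarbamoyl member, -28.8 kcal/mol, and that for the methoxymethyl member, -28.5 kcal/mol, are about the same. One further pair of barriers completes the comparison: the barrier in electronic energy above the separated molecules at B3LYP-D3(BJ)/def2-SVP in the gas phase for the dimethylcarbamoyl member, 14.1 kcal/mol, is lower than that for the methoxymethyl member, 20.8 kcal/mol.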